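One group differs between the two structures, and everything else is shared. The bromo member starts from `Brc1ccco1`, the methoxy member from `COc1ccco1`, and both meet `CC(=O)OCC=O`. I write out the bromo reaction with its labels: `Br[c:7]1o[cH:9][cH:4][cH:8]1.CC(=O)OC[CH:1]=[O:6]>>CC(=O)OC[C@H:1]1[C@H:9]2O[C@:7](Br)([CH:8]=[CH:4]2)[O:6]1`. Two bonds form, C9-C1 and C7-O6. The group stands on C7, so it sits directly on an atom that gains a bond. C9, the other reacting ring carbon, carries hydrogen. Inside the ring, C4-C8 rises to a double bond, and C9-C4 and C8-C7 drop to single bonds. C1-O6 drops to a single bond too.

That gives me my questions. What does swapping the group do to the barrier? Does the bond at C7 answer to the swap at the transition state? Does the bond at C9 answer too? And where does each reaction end?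

I take the barrier now, and I fix the terms: what follows is electronic energy at ωB97M-V/def2-TZVP on geometries from B3LYP-D3(BJ)/def2-SVP in the gas phase, with each barrier counted from the separated molecules, wherever nothing else is named. Each member's transition state is the exo one; the endo paths are not compared here. On the swap itself, going from the methoxy member to the bromo member raises the barrier in electronic energy above the separated molecules at ωB97M-V/def2-TZVP//B3LYP-D3(BJ)/def2-SVP in the gas phase by 9.7 kcal/mol, from 13.5 kcal/mol to 23.2 kcal/mol.

Next I open each transition state, and I settle one term for this: by bond order is meant the Wiberg bond order in the IAO basis, at B3LYP-D3(BJ)/def2-SVP. C7 carries the group. I go to C7-O6. C7-O6 at the transition state of the bromo member, 2.05 Å, is shorter than that bond at the transition state of the methoxy member, 2.18 Å. How far has it come? The share of its change in bond order that C7-O6 has made at the transition state of the methoxy member, 27%, is smaller than that at the transition state of the bromo member, 36%.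

Now I turn to C9-C1. The two members are about the same in the C9-C1 distance and the share of its change in bond order that C9-C1 has made, all at the transition state. Which new bond has come further within each member? C9-C1 is further along than C7-O6 at the transition state of the bromo member, and C9-C1 is further along than C7-O6 at the transition state of the methoxy member. And the place of the saddle point along the path? The transition state is central in both members.

The last question is where each reaction ends. The reaction energy in electronic energy between the separate, relaxed molecules of the two sides at ωB97M-V/def2-TZVP//B3LYP-D3(BJ)/def2-SVP in the gas phase for the bromo member, -2.8 kcal/mol, is higher than that for the methoxy member, -7.9 kcal/mol.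

Does the C7-O6 distance at the transition state go along with the barrier in this pair? In this pair the lower barrier in electronic energy above the separated molecules at ωB97M-V/def2-TZVP//B3LYP-D3(BJ)/def2-SVP in the gas phase goes with the longer C7-O6 distance at the transition state.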